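Student: What exactly changes in this step, atom by atom: `C[C:4]#[N+:6][N-:2][C:1](C1OCCO1)=[O:5]>>C[c:4]1[n:6][n:2][c:1](C2OCCO2)[o:5]1`?

Tutor: Take the groups on the left-hand molecule. C4 carries a methyl group, and C1 carries a dioxolane ring, attached through the ring carbon that is bonded to both of its oxygens. C1 also holds O5 by a double bond, and its third neighbour is N2. As drawn, from left to right, this step is a ring closure of an N-acyl nitrile imine to a 1,3,4-oxadiazole. The reacting part of the left-hand molecule is an open chain of five atoms. C4 is triply bonded to N6, N6 bears a formal positive charge, and its neighbour N2 bears a formal negative charge. The molecule on the right carries no formal charges. It contains a new five-membered ring of two carbons, two adjacent nitrogens and one oxygen. C4-O5 is the new bond: it joins the two ends of the chain and closes that ring. No bond is gone outright. Written with alternating bonds, the product has a double bond between C4 and N6, where the reactant has a triple bond. N2-C1 rises to a double bond, and C1-O5 drops to a single bond.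

Both levels are run on one set of geometries, from B3LYP-D3(BJ)/def2-SVP; all energies are electronic energies in the gas phase; each reaction energy is taken between the reactant and the product, each at its lowest located minimum. For this step the calculation gives a reaction energy of -30.4 kcal/mol at B3LYP-D3(BJ)/def2-SVP and of -30.0 kcal/mol at B3LYP-D3(BJ)/def2-TZVP: the reaction energy shifts by +0.4 kcal/mol. Over 134 counted steps of this class, the median shift is +0.9 kcal/mol and eight of ten fall between +0.1 kcal/mol and +1.4 kcal/mol; among those counted, this step lies inside that span. With a further step of this class in hand, the class's rule gives its reaction energy at B3LYP-D3(BJ)/def2-TZVP as the one at B3LYP-D3(BJ)/def2-SVP plus 0.9 kcal/mol, with a margin of 0.8 kcal/mol, that span's farthest reach from its median; the margin is on the shift between the two levels alone, not on how accurate either level is. Worked on this step, -30.4 kcal/mol plus 0.9 kcal/mol makes -29.5 kcal/mol, against -30.0 kcal/mol at B3LYP-D3(BJ)/def2-TZVP; 0.5 kcal/mol apart, inside the margin. This step's reaction energy is better taken from ωB97M-V/def2-TZVP, which on the same geometries gives -39.0 kcal/mol.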